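The forecaster could see the drawn structures and the bonds that change, and it could see no number of the calculation. So what exactly lay before it? The step as drawn is `O=c1o[cH:3][c:8](C(F)(F)F)[cH:5][cH:2]1.CN(C)C(=O)[C:7]#[CH:1]>>CN(C)C(=O)[C:7]1=[CH:1][C@@H:2]2C(=O)O[C@H:3]1[C:8](C(F)(F)F)=[CH:5]2`. As drawn, from left to right, this step is a Diels-Alder reaction of a 2-pyrone with an alkyne. Partner A is `O=c1[cH:2][cH:5][c:8](C(F)(F)F)[cH:3]o1`, which bears C2, C3, C5 and C8, and partner B is `[CH:1]#[C:7]C(=O)N(C)C`, which bears C1 and C7.

What can anyone read off that drawing? Two bonds form, C2-C1 and C3-C7. C1-C7 goes from a triple to a double bond, C5-C8 rises to a double bond, and C2-C5 and C8-C3 drop to single bonds. The ring oxygen is bonded to C3, and the trifluoromethyl group stands on C8, right beside C3. C2 is attached to the lactone carbonyl carbon, and the dimethylamide group stands on C7. Beyond this point a drawing gives no energy and no distance.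

The forecaster reasoned that the trifluoromethyl group would dampen the nucleophilicity of C3. It thought that the lactone carbonyl would already make the ring a reluctant diene. The forecaster judged that C1 should be the electrophilic end of the alkyne. It concluded that pairing C1 with C2 and C7 with C3 would give only a partial electronic match, and that the barrier should stand above that of a well-matched pairing. The forecaster expected C2-C1 to be the more advanced of the two new bonds, and it expected C3-C7 to lag behind. It reasoned that both would still be long at the transition state, so that this point should lie in the middle of the path.

Three things now have to be known: how high, how long and how far along. Height comes up at once, and energies are given in electronic energy at ωB97M-V/def2-TZVP//B3LYP-D3(BJ)/def2-SVP in the gas phase, unless something else is named, and a barrier is counted from the complex of the two partners. What do the frontier orbitals offer? Partner B brings the HOMO of partner B at -6.8 eV at B3LYP-D3(BJ)/def2-SVP, and partner A brings the LUMO of partner A at -2.4 eV at B3LYP-D3(BJ)/def2-SVP. The gap from the HOMO of partner B to the LUMO of partner A at B3LYP-D3(BJ)/def2-SVP, 4.4 eV, is smaller than the gap from the HOMO of partner A to the LUMO of partner B at B3LYP-D3(BJ)/def2-SVP, 6.4 eV. What does distortion cost, and what does the contact between the partners pay back? The 19.8 kcal/mol of electronic energy to distort partner A, the 11.7 kcal/mol of electronic energy to distort partner B and the electronic interaction energy of -16.9 kcal/mol between them add up to the barrier of 14.6 kcal/mol in electronic energy above the separated molecules at B3LYP-D3(BJ)/def2-SVP in the gas phase. The height that has to be judged is a separate number. Next comes a 27.0 kcal/mol barrier in electronic energy above the complex of the two partners at ωB97M-V/def2-TZVP//B3LYP-D3(BJ)/def2-SVP in the gas phase. The blind forecast of 28.0 kcal/mol for the barrier in electronic energy above the complex of the two partners at ωB97M-V/def2-TZVP//B3LYP-D3(BJ)/def2-SVP in the gas phase was 1.0 kcal/mol too high, which counts as a hit. What waits beyond the saddle point? The far side brings a reaction energy of -34.2 kcal/mol in electronic energy between the minima at the two ends of the path at ωB97M-V/def2-TZVP//B3LYP-D3(BJ)/def2-SVP in the gas phase.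

Now the geometry of the saddle point itself. How long is the bond between C2 and C1 there? The optimised structure has a C2-C1 distance of 2.19 Å at the transition state. The forecast of 2.20 Å for C2-C1 was 0.01 Å too long, which counts as a hit. The partner bond comes next, with a C3-C7 distance of 2.22 Å. The forecast of 2.40 Å for C3-C7 was 0.18 Å too long. For scale, the finished bicycle has a C2-C1 distance of 1.52 Å at the product end of the path and a C3-C7 distance of 1.53 Å.

How far has each bond come? That question needs a measure, and here bond orders are Wiberg bond orders in the IAO basis and charges are IAO charges, at B3LYP-D3(BJ)/def2-SVP. The new bonds carry a bond order of 0.35 for C2-C1 at the transition state and a bond order of 0.32 for C3-C7. The old framework of the two partners answers with a bond order of 1.42 for C5-C8, a bond order of 1.39 for C2-C5 and a bond order of 1.35 for C8-C3. The alkyne bond stands at a bond order of 2.41 for C1-C7. Has charge passed between the molecules? The calculation assigns a net charge of 0.01 e on partner A at the transition state and a net charge of -0.01 e on partner B at the transition state. What remains is the position of the saddle point on the path. Along the path the bonds change in one stage. At the transition state, C2-C1 and C3-C7 are about equally far along. The two forming bonds have made 34% of their change in bond order on average at the transition state. The blind forecast that the transition state would be central does not hold: the transition state is early.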